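`C[C@H:5]1[C@H]2[CH2:3]O[C@H:7]21`

Three bonds carry this rearrangement: C3-H3 breaks, C5-C7 breaks, and C5-H3 forms. The labelled equation is `C[C@H:5]1[C@H]2[CH2:3]O[C@H:7]21>>C[CH2:5]C1[CH-:3][O+]=[CH:7]1`. In the reactant `C[C@H:5]1[C@H]2[CH2:3]O[C@@H:7]12` a three-membered carbon ring is fused to a four-membered ring that contains the oxygen. C5 is the ring carbon that bears the methyl group, C7 is the fused carbon next to oxygen, and C3 is the methylene carbon on the other side of the oxygen. Cleaving the ring bond between C5 and C7 opens the three-membered ring and turns C5 into a side-chain carbon. The hydrogen H3 leaves the methylene carbon and ends on that side-chain carbon, so an ethyl group results. The product `C[CH2:5]C1[CH:7]=[O+][CH-:3]1` keeps the four-membered ring and is drawn with a formal negative charge on C3, a formal positive charge on the oxygen and a double bond from the oxygen to C7.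

The saddle point and the two minima that it connects were optimised at B3LYP-D3(BJ)/def2-SVP in the gas phase; each further level enters as a single point on those structures. A review of this case has to keep two questions apart. How high is the barrier for a step that cuts a ring bond and moves a hydrogen across the molecule into a charge-separated product? And how far does the answer depend on the level that is named with it?

On conventions: what follows is electronic energy at B3LYP-D3(BJ)/def2-SVP in the gas phase wherever nothing else is named, with each barrier counted from the minimum at the reactant end of the path. For the step as optimised, the calculation gives a barrier of 86.5 kcal/mol in electronic energy above the minimum at the reactant end of the path at B3LYP-D3(BJ)/def2-SVP in the gas phase. The same functional taken free of its dispersion term yields a barrier of 86.3 kcal/mol in electronic energy above the minimum at the reactant end of the path at B3LYP/def2-SVP//B3LYP-D3(BJ)/def2-SVP in the gas phase. Next in the series of levels stands a barrier of 93.6 kcal/mol in electronic energy above the minimum at the reactant end of the path at M06-2X/def2-TZVP//B3LYP-D3(BJ)/def2-SVP in the gas phase. The remaining single point returns a barrier of 90.9 kcal/mol in electronic energy above the minimum at the reactant end of the path at ωB97M-V/def2-TZVP//B3LYP-D3(BJ)/def2-SVP in the gas phase.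

The reaction energies form a separate set. Between the optimised minima the computed value is a reaction energy of 40.8 kcal/mol in electronic energy between the minima at the two ends of the path at B3LYP-D3(BJ)/def2-SVP in the gas phase. The second level has a reaction energy of 40.3 kcal/mol in electronic energy between the minima at the two ends of the path at B3LYP/def2-SVP//B3LYP-D3(BJ)/def2-SVP in the gas phase. The third level provides a reaction energy of 49.9 kcal/mol in electronic energy between the minima at the two ends of the path at M06-2X/def2-TZVP//B3LYP-D3(BJ)/def2-SVP in the gas phase, and the fourth a reaction energy of 47.7 kcal/mol in electronic energy between the minima at the two ends of the path at ωB97M-V/def2-TZVP//B3LYP-D3(BJ)/def2-SVP in the gas phase.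

What remains is the shift of the barrier against the level of the geometry, taken in the same order. In electronic energy in the gas phase, the change from B3LYP-D3(BJ)/def2-SVP to B3LYP/def2-SVP//B3LYP-D3(BJ)/def2-SVP moves the barrier, counted from the minimum at the reactant end of the path, by 0.2 kcal/mol, which counts as about the same. In electronic energy in the gas phase, the change from B3LYP-D3(BJ)/def2-SVP to M06-2X/def2-TZVP//B3LYP-D3(BJ)/def2-SVP raises the barrier, counted from the minimum at the reactant end of the path, by 7.1 kcal/mol. In electronic energy in the gas phase, the change from B3LYP-D3(BJ)/def2-SVP to ωB97M-V/def2-TZVP//B3LYP-D3(BJ)/def2-SVP raises the barrier, counted from the minimum at the reactant end of the path, by 4.4 kcal/mol.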